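On the diene `Br[C:2]([CH:3]=[CH2:5])=[CH2:9]`, a bromine atom sits on the inner carbon C2, which is joined to the methylene end C9. The other inner carbon, C3, carries one hydrogen and is joined to the methylene end C5. The four-carbon chain runs C9, C2, C3, C5, with a double bond at each end and a single bond in the middle as drawn. The alkene `COC(=O)[C:4](Br)=[CH2:1]` has a methylene end, C1, and a substituted end, C4. C4 carries a bromine atom and a methyl ester group, attached through the ester's carbonyl carbon, and it bears no hydrogen. Two bonds form between the molecules. C5-C1 forms between two methylene ends, and C9-C4 forms between the remaining methylene end of the diene and the carbon bearing bromine and the ester. Within the diene, C2-C9 drops to a single bond, C5-C3 drops to a single bond, and C3-C2 rises to a double bond. In the alkene, C1-C4 drops to a single bond. At the transition state the reacting atoms form a ring of six atoms, and its shape is exo, with the ester's carbonyl group s-cis to the reacting C1-C4 double bond. The product `COC(=O)[C@:4]1(Br)[CH2:9][C:2](Br)=[CH:3][CH2:5][CH2:1]1` is a cyclohexene whose ring runs C4, C9, C2, C3, C5, C1. C4 is now a ring carbon that holds its bromine atom and the ester group, with its configuration drawn as one enantiomer. C2 keeps the other bromine atom and is now a carbon of the ring's double bond. The methylene C9 stands between the two bromine-bearing carbons, and the methylenes C5 and C1 are neighbours on the far side of the ring. A card of this reaction's class is counted over 39 reactions that we have computed ourselves, each with a path that joins its two ends; each is, as drawn, a Diels-Alder reaction; all of them are computed here along the path that puts the dienophile's carbonyl, cyano or nitro group exo (away from the diene's inner carbons) and places the carbon that bears it 1,3 to the diene's substituted carbon on the new ring, and pair a 2-substituted open-chain diene with a 1,1-disubstituted alkene. Energies are electronic energies at ωB97M-V/def2-TZVP//B3LYP-D3(BJ)/def2-SVP in the gas phase; a barrier counts from the separated molecules. On the card the middle eight tenths of the barriers run from 15.8 kcal/mol to 18.5 kcal/mol, around a median of 17.6 kcal/mol. How far such an estimate carries, the members show: left out in turn and given the median of the others, they are missed by 1.0 kcal/mol on the mean; for 90% of them the estimate lies within two kcal/mol. This reaction's own estimate, made without it, is 17.6 kcal/mol. Computed for this reaction itself, the barrier is 17.9 kcal/mol. Against the card's middle eight tenths this barrier lies inside the span. At 0.3 kcal/mol too low, the estimate's miss is smaller than the card's mean error of 1.0 kcal/mol. At the saddle point, C5-C1 measures 1.99 Å to 2.11 Å in eight of ten of the card's reactions, 2.05 Å by the card's estimate and 2.07 Å in the calculation; C9-C4 measures 2.45 Å to 2.64 Å in eight of ten of the card's reactions, 2.55 Å by the card's estimate and 2.50 Å in the calculation. By how far its bonds have changed, this is an early transition state.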